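`C[C:6]([CH3:3])=[CH:8][C-:1](C)[N+:5]#[C:7]c1ccc(F)cc1>>C[C:6](=[CH2:3])/[CH:8]=[C:1](C)\[N:5]=[CH:7]\c1ccc(F)cc1`

`CC(C)[C:7]#[N+:5][C-:1](C)[CH:8]=[C:6](C)[CH3:3]>>CC(C)/[CH:7]=[N:5]/[C:1](C)=[CH:8]\[C:6](C)=[CH2:3]`

The two reactions shown share their class: either one, taken from left to right as drawn, is a [1,6] shift of hydrogen from a methyl group, cis to the dipole on the far carbon of the vinyl group, to the nitrile carbon of a C-vinyl nitrile ylide, giving a 2-azatriene.

One group differs between the two structures, the group on C7: the 4-fluorophenyl member has a 4-fluorophenyl ring there, the isopropyl member an isopropyl group. Left-hand side, both members: a nitrile ylide with a negative formal charge on C1 and a positive one on N5. C7 is the nitrile carbon. C1 carries a methyl group and is bonded to C8, C8 is double-bonded to C6, and C6 carries two methyl groups, one of them being C3 with H3 on it. Right-hand side, both members: a neutral azatriene, both formal charges gone, with C3 a methylene end and the former H3 on C7. Bond changes, the same in both members: C7-H3 forms and C3-H3 breaks. C3-C6 rises to a double bond, and so does C8-C1. C6-C8 drops to a single bond. The carbon-nitrogen triple bond of the left-hand side is a double bond on the right-hand side. The changed group sits directly on C7 on both sides, so on an atom whose bonds change, at the other end of the chain from C3. In the 4-fluorophenyl member, the fluorine stands on the ring carbon opposite the one bonded to C7. In the isopropyl member, C7 is bonded to the central carbon of the group, which carries the two methyl groups.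

The structures of reactants and products were optimised once, at B3LYP-D3(BJ)/def2-SVP, and both levels use them; two reaction energies within 1.0 kcal/mol of each other are too close to call; otherwise the more negative one is named as the lower; both reaction energies are defined alike: the difference between the reactant and the product, each at its lowest located minimum, with the left-hand side subtracted; what is compared throughout is the electronic reaction energy in the gas phase.

Taken at M06-2X/def2-TZVP, the reaction energy is -26.9 kcal/mol in the 4-fluorophenyl member's case and -25.2 kcal/mol in the isopropyl member's; the two differ by 1.7 kcal/mol, with the 4-fluorophenyl member the lower.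

The reaction energies at ωB97M-V/def2-TZVP are -26.9 kcal/mol (the 4-fluorophenyl member) and -26.0 kcal/mol (the isopropyl member): a difference of 0.9 kcal/mol, too close to call.

Subtracting the 4-fluorophenyl member's reaction energy from the isopropyl member's gives the energy of a formal exchange: the isopropyl member's reaction forwards, the 4-fluorophenyl member's backwards.

On going from M06-2X/def2-TZVP to ωB97M-V/def2-TZVP the reaction energy of the 4-fluorophenyl member shifts by 0.0 kcal/mol, the one of the isopropyl member by -0.8 kcal/mol; the difference reads +1.7 kcal/mol at M06-2X/def2-TZVP and +0.9 kcal/mol at ωB97M-V/def2-TZVP and so changes by 0.8 kcal/mol.

For this class the count runs over 123 pairs, which draw on 113 reactions: one reaction energy shifts by 1.0 kcal/mol and a pair's difference by 0.4 kcal/mol (median sizes); in eight pairs out of ten the difference changes by 0.6 kcal/mol at most; for the 85 pairs that can be ranked at M06-2X/def2-TZVP, the ranking at ωB97M-V/def2-TZVP is the same in 70, reversed in none and too close to call in 15; the pairs counted for the class include this pair.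

In the case of one more pair from this class, the difference at ωB97M-V/def2-TZVP can be put equal to the one at M06-2X/def2-TZVP, a rule that is off by 0.6 kcal/mol or less eight times out of ten; the lower member stays the lower in 70 of 85 pairs that can be ranked; single reaction energies are shifted at least twice as much, 1.0 kcal/mol against 0.4 kcal/mol in the median; whether either level is right in itself, these counts do not say.

For this pair the rule is off by 0.8 kcal/mol, a miss outside the 0.6 kcal/mol that covers eight pairs in ten; at M06-2X/def2-TZVP the lower reaction energy belongs to the 4-fluorophenyl member; at ωB97M-V/def2-TZVP the call is too close.

How often such an estimate holds was counted on some computed cases of the class; for further cases it may hold less often.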